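The bonds to make and break come straight off the labels in this drawing: `CC[c:3]1[n:2][n:10][cH:11][n:7][n:8]1.CO[C:5]#[CH:6]>>CC[C@:3]12[N:2]=[N:10][C@H:11]([N:7]=[N:8]1)[C:5](OC)=[CH:6]2`. As drawn, from left to right, this step is a Diels-Alder reaction of an azine with an alkyne. Two bonds form, C3-C6 and C11-C5, and none breaks outright. The azine is a six-membered ring of four nitrogens and two carbons, with the nitrogens in two adjacent pairs, N2 with N10 and N7 with N8, and with C3 and C11 opposite each other. C3 carries an ethyl group and C11 a hydrogen. The alkyne is a terminal one: C5 carries a methoxy group and C6 a hydrogen. The new bonds tie the hydrogen end of the alkyne to the ethyl-bearing ring carbon and the methoxy end to the hydrogen-bearing ring carbon. In the azine ring, C3-N2, C3-N8, N7-C11 and N10-C11 each drops to a single bond, and N2-N10 and N8-N7 each rises to a double bond. C6-C5 goes from a triple to a double bond. The product is a bicyclic cage with C3 and C11 as bridgeheads, linked by three two-atom bridges; C3 now bears the ethyl group, N2, N8 and C6, and C11 its hydrogen, N7, N10 and C5. B3LYP-D3(BJ)/def2-SVP, gas phase, for energies, geometries and harmonic frequencies alike; in this class two molecules meet at the saddle point, and both barriers count from the separated molecules. To the electronic barrier is added the change in zero-point energy, the energy that a molecule's vibrations keep even at absolute zero. This step's correction, +1.0 kcal/mol, is the barrier with zero-point energy, 13.5 kcal/mol, less the electronic barrier, 12.5 kcal/mol. The corrections of 182 counted steps of the class have a median of +1.1 kcal/mol; four fifths lie from +0.8 kcal/mol to +1.5 kcal/mol; the step told here lies inside that range. The class's lesson for a further step: electronic barrier plus 1.1 kcal/mol for the barrier with zero-point energy; a margin of 0.4 kcal/mol covered at least four in five counted steps. On this step the rule predicts 13.6 kcal/mol, the calculation finds 13.5 kcal/mol, 0.1 kcal/mol away, inside the margin.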